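The bonds to be made and broken are named by the labels of the drawn reaction `c1ccc(CC[C:5]#[CH:8])cc1.Cl[B:1](Cl)[Cl:6]>>Cl[B:1](Cl)/[CH:8]=[C:5](/CCc1ccccc1)[Cl:6]`: C8-B1 forms, C5-Cl6 forms and B1-Cl6 breaks. The step drawn here, read from left to right, is a haloboration of an alkyne, boron and the halogen adding to one side over four centres. Two molecules stand on the left. The first is a terminal alkyne, in which C5 and C8 share a triple bond. C8 carries one hydrogen, and C5 carries a chain of two methylene groups that ends in a phenyl ring. The second is boron trichloride, in which B1 holds three chlorine atoms, one of them Cl6. One molecule stands on the right, an alkenyl dichloroborane, in which C5 and C8 share a double bond. Cl6 passes from B1 to C5. Each alkyne carbon has one new neighbour: B1 at C8, the end that carries the hydrogen, and Cl6 at C5, the end that carries the chain. B1 has three bonds on each side of the reaction: to three chlorine atoms on the left, and to two chlorine atoms and C8 on the right. C5 has no hydrogen on either side. Electronic energies in the gas phase are used throughout; both levels are run on one set of geometries, from B3LYP-D3(BJ)/def2-SVP; by reaction energy is meant the difference between the separate, relaxed molecules of the two sides. For this step the calculation gives a reaction energy of -25.5 kcal/mol at B3LYP-D3(BJ)/def2-SVP and of -21.3 kcal/mol at ωB97M-V/def2-TZVP: a shift of +4.2 kcal/mol. Over 62 counted steps of this class, the median shift is +3.8 kcal/mol, with eight of ten between +2.6 kcal/mol and +4.3 kcal/mol; this step, one of those counted, lies inside that span. For a further step in this class, the reaction energy at ωB97M-V/def2-TZVP is estimated as the one at B3LYP-D3(BJ)/def2-SVP plus 3.8 kcal/mol, with a margin of 1.2 kcal/mol, that span's farthest reach from its median; such a margin covers the move from one level to the other and says nothing of the error left at the second. This step by the rule: -25.5 kcal/mol plus 3.8 kcal/mol comes to -21.7 kcal/mol; at ωB97M-V/def2-TZVP the calculation gives -21.3 kcal/mol; the difference, 0.4 kcal/mol, is inside the margin.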